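Read from the left of `CC[C:4]#[N+:3][CH2-:9].CC(C)[C:7]#[C:8]C>>CC[C:4]1=[N:3][CH2:9][C:7](C(C)C)=[C:8]1C`, C4 carries an ethyl group and is bonded to N3, and N3 is bonded in turn to the unsubstituted methylene end C9. N3 bears a formal positive charge and C9 a formal negative one. On the other molecule, C7 carries an isopropyl group and C8 a methyl group. Two bonds form, C4-C8 and C9-C7. The product `CCC1=NCC(C(C)C)=C1C` holds a five-membered ring. As drawn, from left to right, this step is a 1,3-dipolar cycloaddition of a nitrile ylide to an alkyne.

From these structures one would expect a very reactive, bent dipole of high energy that would need little distortion to reach the saddle point. The alkyne should be a poor electrophile for want of an activating group, and the forecaster expected a penalty from the alkyl groups on both of its carbons. The forecaster reasoned that the barrier should come from a balance between the reactive dipole and this unactivated alkyne. The forecaster expected a negative reaction energy, since two pi bonds would be traded for two new carbon-carbon sigma bonds.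

The level is ωB97M-V/def2-TZVP//B3LYP-D3(BJ)/def2-SVP in the gas phase, the energies are given in electronic energy and a barrier is counted from the separated molecules, unless something else is named. The calculation finds an 11.3 kcal/mol barrier at ωB97M-V/def2-TZVP//B3LYP-D3(BJ)/def2-SVP in the gas phase, in electronic energy, above the separated molecules. The blind forecast of 9.0 kcal/mol for the barrier in electronic energy above the separated molecules at ωB97M-V/def2-TZVP//B3LYP-D3(BJ)/def2-SVP in the gas phase lies 2.3 kcal/mol under the calculated value.

The minimum at the reactant end of the path offers a second starting point, and from there the saddle point stands at a 14.6 kcal/mol barrier at ωB97M-V/def2-TZVP//B3LYP-D3(BJ)/def2-SVP in the gas phase, in electronic energy, above the complex of the two partners. The gap between the two zeros can also be stated for the level of the geometries. Counted from the complex of the two partners the barrier in electronic energy at B3LYP-D3(BJ)/def2-SVP in the gas phase is 4.5 kcal/mol higher than counted from the separated molecules. One caution: in a basis of this size each partner borrows the other's basis functions once the two are close, which lowers the complex and the transition state by a few kcal/mol against the separated molecules (basis-set superposition). The next thing to vary is the level, on one fixed set of structures.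

One set of structures, the saddle point and the minima on both sides as optimised at B3LYP-D3(BJ)/def2-SVP, gives a barrier in electronic energy above the separated molecules in the gas phase of 8.7 kcal/mol at B3LYP-D3(BJ)/def2-SVP, 11.1 kcal/mol at M06-2X/6-311+G(d,p), 8.1 kcal/mol at PBE0-D3(BJ)/def2-SVP, 12.8 kcal/mol at ωB97X-D/def2-TZVP and 11.3 kcal/mol at ωB97M-V/def2-TZVP. Set against the level of the geometries, from B3LYP-D3(BJ)/def2-SVP to ωB97X-D/def2-TZVP//B3LYP-D3(BJ)/def2-SVP the barrier, counted from the separated molecules, rises by 4.1 kcal/mol; both barriers are in electronic energy in the gas phase. In the same comparison, from B3LYP-D3(BJ)/def2-SVP to M06-2X/6-311+G(d,p)//B3LYP-D3(BJ)/def2-SVP the barrier, counted from the separated molecules, rises by 2.4 kcal/mol; both barriers are in electronic energy in the gas phase. A third pair of values completes it: from B3LYP-D3(BJ)/def2-SVP to PBE0-D3(BJ)/def2-SVP//B3LYP-D3(BJ)/def2-SVP the barrier, counted from the separated molecules, moves by 0.6 kcal/mol: the two values count as about the same; both barriers are in electronic energy in the gas phase.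

The step closes with a reaction energy of -90.0 kcal/mol at ωB97M-V/def2-TZVP//B3LYP-D3(BJ)/def2-SVP in the gas phase, in electronic energy, between the minima at the two ends of the path. The geometries' own level shows a reaction energy of -85.2 kcal/mol at B3LYP-D3(BJ)/def2-SVP in the gas phase, in electronic energy, between the minima at the two ends of the path. The molecules apart show a reaction energy of -94.6 kcal/mol at ωB97M-V/def2-TZVP//B3LYP-D3(BJ)/def2-SVP in the gas phase, in electronic energy, between the separate, relaxed molecules of the two sides. The blind forecast of -62.0 kcal/mol for the reaction energy in electronic energy between the separate, relaxed molecules of the two sides at ωB97M-V/def2-TZVP//B3LYP-D3(BJ)/def2-SVP in the gas phase lies 32.6 kcal/mol over the calculated value.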